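`C[C@H]1[C@H](C=O)[C@@H:2]2[C:7](=O)[O:1][C@H:5]1[CH:9]=[CH:6]2`

The case is a bicyclic lactone in which the ester bridge spans C2 and C5. C2 carries the carbonyl carbon C7, and C5 carries the ring oxygen O1. The ring carbon next to C2 bears the formyl group, and the ring carbon next to C5 bears the methyl group. C6 is bonded to C2, C9 is bonded to C5, and C6-C9 is the alkene that completes the second bridge. The reaction as drawn is `C[C@H]1[C@H](C=O)[C@@H:2]2[C:7](=O)[O:1][C@H:5]1[CH:9]=[CH:6]2>>O=[C:7]=[O:1].C[C@H]1[C@H](C=O)[CH:2]=[CH:6][CH:9]=[CH:5]1`. As drawn, from left to right, this step is a retro-Diels-Alder loss of carbon dioxide from the bicyclic adduct of a 2-pyrone and an alkene. C2-C7 and C5-O1 break, and C7 and O1 leave with the carbonyl oxygen as carbon dioxide. O1-C7 rises to a double bond. C2-C6 and C9-C5 each rise to a double bond, while C6-C9 drops to a single bond. The carbon ring of the product has six members and carries the methyl and formyl groups.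

The forecaster reasoned that the electrons would move in a cycle and that the path should run in one stage with no intermediate. It reasoned that C5-O1 would be the weaker and more polarised bond and that it would stretch ahead of C2-C7. Stretching C5-O1 should leave a carboxylate-like departing unit with positive charge spread over C5, C9 and C6. The forecaster argued that C2-C7 would be the stronger bond and that C7 would gain stability only on nearing carbon dioxide. The forecaster reasoned that forming carbon dioxide would release energy and that the transition state should sit roughly midway, with both bonds stretched but unbroken. It reasoned that this lactone would need heating to lose carbon dioxide and that the barrier should be set accordingly.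

For the path itself, here the level is B3LYP-D3(BJ)/def2-SVP in the gas phase, energies are told in electronic energy and a barrier is measured from the minimum at the reactant end of the path, save where something else is named. Charges are IAO charges and bond orders are Wiberg bond orders in the IAO basis.

Take the two breaking bonds, C2-C7 and C5-O1: 51% of the way along the stretch of the path in which the bonds change, the electronic energy at B3LYP-D3(BJ)/def2-SVP in the gas phase lies 31.4 kcal/mol above the minimum at the reactant end of the path; C2-C7 measures 1.77 Å (bond order 0.61), C5-O1 measures 2.19 Å (0.28). Where does the transition state lie? 52% of the stretch of the path in which the bonds change lies before the transition state. The blind forecast that the transition state would be central holds: at the transition state the two breaking bonds stand, on average, at 54% of their change in bond order; under 40% counts as early and over 60% as late, so it is central; the per cent of the stretch measures something else, the place on the way.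

How high is the climb? It comes out as a barrier that comes to 38.1 kcal/mol above the minimum at the reactant end of the path, in electronic energy at ωB97M-V/def2-TZVP//B3LYP-D3(BJ)/def2-SVP in the gas phase. Beside it stands a barrier that comes to 31.4 kcal/mol above the minimum at the reactant end of the path, in electronic energy at B3LYP-D3(BJ)/def2-SVP in the gas phase. The blind forecast of 33.0 kcal/mol for the barrier in electronic energy above the minimum at the reactant end of the path at B3LYP-D3(BJ)/def2-SVP in the gas phase proved 1.6 kcal/mol too high, which counts as a hit.

Do C5-O1 and C2-C7 change together or one after the other? The blind forecast that C5-O1 would change before C2-C7 along the path holds: along the path C5-O1 changes before C2-C7. In the calculation, C5-O1 is half changed at 39% of the stretch of the path in which the bonds change, and C2-C7 is half changed at 60% of that stretch. The blind forecast that the path would run in one stage holds: along the path the bonds change in one stage.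

Then, for C2-C7 and C5-O1, 77% of the way along the stretch of the path in which the bonds change, the electronic energy at B3LYP-D3(BJ)/def2-SVP in the gas phase lies 22.9 kcal/mol above the minimum at the reactant end of the path; C2-C7 measures 2.10 Å (bond order 0.24), C5-O1 measures 2.37 Å (0.07). From the point at 77% of that stretch the energy has 31.4 kcal/mol yet to fall to the minimum at the product end of the path. The calculation gives a -8.5 kcal/mol reaction energy between the minima at the two ends of the path, in electronic energy at B3LYP-D3(BJ)/def2-SVP in the gas phase.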